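Which bonds have to be made and broken in `C1CC1[NH2+:7][BH3-:9].CCC[CH:1]=[O:2]>>C1CC1[NH:7][BH2:9].CCC[CH2:1][OH:2]`? H7-O2 and H9-C1 form, while H7-N7 and B9-H9 break.

The step drawn here, read from left to right, is a transfer of two hydrogens from an amine borane to a carbonyl group.

What are the two starting molecules? The amine borane `[BH3-:9][NH2+:7]C1CC1` has N7 bonded to B9, to a cyclopropyl group and to two hydrogens, one of which is H7. B9 carries three hydrogens, one of which is H9. As drawn, N7 bears a formal plus charge and B9 a formal minus charge. The carbonyl partner is butanal, `CCC[CH:1]=[O:2]`, in which C1 carries a propyl chain and one hydrogen and is double-bonded to O2.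

Where does each hydrogen go? H9 passes from B9 to C1, and H7 passes from N7 to O2. C1-O2 drops to a single bond.

What stands at the end? One product is the aminoborane `[BH2:9][NH:7]C1CC1`, in which N7 bears the cyclopropyl group and one hydrogen, B9 bears two hydrogens, and both atoms are formally neutral. The other is butanol, `CCC[CH2:1][OH:2]`, with the former H9 on C1 and the former H7 on O2.

All barriers rest on electronic energies from B3LYP-D3(BJ)/def2-SVP; barriers are heights above the separated molecules; the geometries are those optimised in the gas phase, and a solvent model enters by single-point energies on them.

In a conductor-like polarizable continuum model of acetonitrile this step's barrier is 6.2 kcal/mol; in the SMD (solvation model based on density) continuum model of acetonitrile it is 7.4 kcal/mol, a shift of +1.2 kcal/mol with the change of model.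

Across the 292 steps counted in this class, a median shift of +1.4 kcal/mol is found, and a span of +1.1 kcal/mol to +1.6 kcal/mol for eight of ten; this step is one of the counted; it lies within that span.

If a further step of this class is in question, the barrier in the conductor-like model of acetonitrile plus 1.4 kcal/mol serves as the estimate of the one in the SMD model of acetonitrile; the margin on that is 0.3 kcal/mol, the farthest that the span runs from its median; no error of a continuum model is in that margin, only the spread of the shift.

Taking this step as the case, 6.2 kcal/mol plus 1.4 kcal/mol is 7.6 kcal/mol, beside 7.4 kcal/mol computed in the SMD model of acetonitrile, so that 0.2 kcal/mol lies between the two, inside the margin; with nothing added the gap would be 1.2 kcal/mol.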